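Exam question: which bonds change in the step `c1cc([C:10]([CH:1]=[C:2]=[O:6])=[O:8])ccn1.C[C:9](C(F)(F)F)=[O:7]>>C[C@:9]1(C(F)(F)F)[O:8][C:10](c2ccncc2)=[CH:1][C:2](=[O:6])[O:7]1`, in what kind of path, and how high is its barrier?

In the alpha-oxoketene, C2 is the ketene carbon, double-bonded to O6 and to C1. C1 carries one hydrogen and is bonded to the carbonyl carbon C10, and C10 bears O8 and the pyridyl ring. In the other reactant, the carbonyl carbon C9 bears O7, a methyl group and a trifluoromethyl group. In the drawn product, C9 carries O7, O8 and both of its carbon groups, O8 stands on C10, and O7 stands on C2. The drawn product holds a six-membered ring. Two bonds form, O8-C9 and C2-O7. C10-C1 rises to a double bond, while O8-C10, C1-C2 and C9-O7 each drop to a single bond.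

The step drawn here, read from left to right, is a [4+2] cycloaddition of an alpha-oxoketene with a carbonyl compound to a 1,3-dioxin-4-one.

The forecaster reasoned that C2 would be the most electrophilic site of the alpha-oxoketene. It expected the lone pairs of O7 to engage C2 directly, so C2-O7 should change before O8-C9. The forecaster thought O8 would be a reluctant nucleophile as a conjugated carbonyl oxygen, and it expected O8-C9 to trail. The forecaster pictured a single event with no intermediate. The transition state should be central. The forecaster inferred a barrier of its own from the activation of both partners.

Now the path itself. The level is B3LYP-D3(BJ)/def2-SVP in the gas phase and the energies are given in electronic energy, unless something else is named; a barrier is counted from the complex of the two partners. By bond order is meant the Wiberg bond order in the IAO basis. How many stages does the path have? The blind forecast that the path would run in one stage holds: the path runs in one stage.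

Take O8 and C9 on one side and C2 and O7 on the other. 25% into the stretch of the path in which the bonds change, the electronic energy at B3LYP-D3(BJ)/def2-SVP in the gas phase stands at 4.3 kcal/mol above the complex of the two partners; O8-C9 is 2.20 Å long (bond order 0.13), C2-O7 is 2.25 Å long (0.11).

Where does the transition state lie? The transition state comes at 45% of the stretch of the path in which the bonds change. The blind forecast that the transition state would be central does not hold: judged by how far the bond changes have come, the transition state is early.

Next comes the height of the climb. The calculation gives a barrier of 5.1 kcal/mol in electronic energy above the complex of the two partners at B3LYP-D3(BJ)/def2-SVP in the gas phase. Beside it stands a barrier of 8.9 kcal/mol in electronic energy above the complex of the two partners at ωB97M-V/def2-TZVP//B3LYP-D3(BJ)/def2-SVP in the gas phase. As for the figure, the blind forecast of 14.0 kcal/mol for the barrier in electronic energy above the complex of the two partners at B3LYP-D3(BJ)/def2-SVP in the gas phase lies 8.9 kcal/mol over the calculated value.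

Do O8-C9 and C2-O7 change together or one after the other? The blind forecast that C2-O7 would change before O8-C9 along the path stays open: the calculation does not settle it. O8-C9 and C2-O7 are about equally far along at the transition state. O8-C9 reaches half of its change at 66% of the stretch of the path in which the bonds change, and C2-O7 reaches half of its change at 66% of that stretch.

Look again at the same two pairs of atoms, O8 with C9 and C2 with O7. 98% into the stretch of the path in which the bonds change, the electronic energy at B3LYP-D3(BJ)/def2-SVP in the gas phase stands at 17.5 kcal/mol below the complex of the two partners; O8-C9 is 1.48 Å long (bond order 0.87), C2-O7 is 1.43 Å long (0.90). At 98% of that stretch the path is not yet at its end: the energy there lies 6.3 kcal/mol above the minimum at the product end of the path. The step has a reaction energy in electronic energy between the minima at the two ends of the path at B3LYP-D3(BJ)/def2-SVP in the gas phase that comes to -23.8 kcal/mol.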